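What sits on the reacting atoms? In `C=C[CH:6]=[C:2]=O` C2 is the central carbon of a cumulated unit: it carries the carbonyl oxygen on one side and a double bond to C6 on the other. C6 bears a hydrogen and a vinyl group. In `C1C[CH:9]=[CH:4]O1` the double bond C9-C4 lies inside a five-membered ring, with C4 bonded directly to the ring oxygen and C9 bonded to a ring methylene.

Which bonds must change to reach `C=C[C@H:6]1[C:2](=O)[C@@H:9]2CCO[C@H:4]12`? C6-C4 forms and C2-C9 forms. C6-C2 drops to a single bond, and C9-C4 drops to a single bond. The carbonyl group stays, now as the ketone of a four-membered ring that shares an edge with the oxygen ring.

How high should the climb be? The forecaster reasoned that the ring oxygen pushes electron density onto C9, so that C9 would attack C2. It thought that this oxygen would ease the approach compared with a plain alkene. The vinyl group on C6 was expected to spread out the negative charge developing there, which should help as well.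

And the energy of reaction? The forecaster argued that trading two pi bonds for two sigma bonds should release much energy. It expected the small fused ring and the lost conjugation between the vinyl group and the cumulated unit to take some of that back.

For the energies a convention is needed: the level is ωB97M-V/def2-TZVP//B3LYP-D3(BJ)/def2-SVP in the gas phase and the energies are given in electronic energy, unless something else is named; a barrier is counted from the separated molecules. For this saddle point the calculation finds a barrier in electronic energy above the separated molecules at ωB97M-V/def2-TZVP//B3LYP-D3(BJ)/def2-SVP in the gas phase that comes to 14.4 kcal/mol. On that number, the blind forecast of 17.0 kcal/mol for the barrier in electronic energy above the separated molecules at ωB97M-V/def2-TZVP//B3LYP-D3(BJ)/def2-SVP in the gas phase came out 2.6 kcal/mol too high. Across the whole step there is a reaction energy of -24.3 kcal/mol in electronic energy between the separate, relaxed molecules of the two sides at ωB97M-V/def2-TZVP//B3LYP-D3(BJ)/def2-SVP in the gas phase. The blind forecast of -34.0 kcal/mol for the reaction energy in electronic energy between the separate, relaxed molecules of the two sides at ωB97M-V/def2-TZVP//B3LYP-D3(BJ)/def2-SVP in the gas phase came out 9.7 kcal/mol too low.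

From where else can the climb be counted? The two partners form a complex on the way to the saddle point, and starting there gives a barrier in electronic energy above the complex of the two partners at ωB97M-V/def2-TZVP//B3LYP-D3(BJ)/def2-SVP in the gas phase that comes to 19.2 kcal/mol.

What do other levels make of the same geometries? Side by side, with the saddle point and the minima on both sides kept as optimised at B3LYP-D3(BJ)/def2-SVP, the barrier in electronic energy above the separated molecules in the gas phase comes to 7.9 kcal/mol at B3LYP-D3(BJ)/def2-SVP, 6.5 kcal/mol at B3LYP-D3(BJ)/6-31G(d), 12.8 kcal/mol at M06-2X/6-311+G(d,p), 13.7 kcal/mol at ωB97X-D/def2-TZVP and 14.4 kcal/mol at ωB97M-V/def2-TZVP. Against the geometry's own level, in electronic energy in the gas phase, the change from B3LYP-D3(BJ)/def2-SVP to B3LYP-D3(BJ)/6-31G(d)//B3LYP-D3(BJ)/def2-SVP lowers the barrier, counted from the separated molecules, by 1.4 kcal/mol. Next, in electronic energy in the gas phase, the change from B3LYP-D3(BJ)/def2-SVP to M06-2X/6-311+G(d,p)//B3LYP-D3(BJ)/def2-SVP raises the barrier, counted from the separated molecules, by 4.8 kcal/mol. Finally, in electronic energy in the gas phase, the change from B3LYP-D3(BJ)/def2-SVP to ωB97X-D/def2-TZVP//B3LYP-D3(BJ)/def2-SVP raises the barrier, counted from the separated molecules, by 5.7 kcal/mol.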